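Two molecules bring their frontier orbitals to this step, and partner A is `C[C:2](C)=[N+:1]([O-])[O-]`, which bears N1 and C2, and partner B is `COC(C[CH:9]=[O:3])OC`, which bears O3 and C9. Partner A has the HOMO of partner A at -4.9 eV at B3LYP-D3(BJ)/ma-def2-SVP (with p functions on hydrogen) and the LUMO of partner A at 0.3 eV at B3LYP-D3(BJ)/ma-def2-SVP (with p functions on hydrogen). Partner B has the HOMO of partner B at -7.5 eV at B3LYP-D3(BJ)/ma-def2-SVP (with p functions on hydrogen) and the LUMO of partner B at -1.3 eV at B3LYP-D3(BJ)/ma-def2-SVP (with p functions on hydrogen). Which partner gives electrons when the two meet?

The structures come next: `C[C:2](C)=[N+:1]([O-])[O-].COC(C[CH:9]=[O:3])OC>>COC(C[C@@H:9]([C:2](C)(C)[N+:1](=O)[O-])[O-:3])OC`. As drawn, from left to right, this step is an addition of a nitronate to an aldehyde, the carbon-carbon step of the Henry reaction.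

One new bond forms, C2-C9. C2 carries two methyl groups and stands doubly bonded to N1, which has a positive formal charge and two negatively charged oxygens. C9 is the aldehyde carbon, bearing O3, a hydrogen and a methylene group that leads on to the carbon with the two methoxy groups. In the product, C2-N1 and C9-O3 are drawn as single bonds, one of the bonds from N1 to oxygen is drawn as a double bond, and O3 carries the negative charge.

Two routes for electrons are open, each from the HOMO of one partner to the LUMO of the other. Here, the gap from the HOMO of partner B to the LUMO of partner A at B3LYP-D3(BJ)/ma-def2-SVP (with p functions on hydrogen), 7.8 eV, is larger than the gap from the HOMO of partner A to the LUMO of partner B at B3LYP-D3(BJ)/ma-def2-SVP (with p functions on hydrogen), 3.6 eV.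

How far has the new bond come at the transition state? For this question, by bond order is meant the Wiberg bond order in the IAO basis, by charge the IAO charge. The optimised structure has C2-C9 measuring 1.94 Å at the transition state, set beside C2-C9 measuring 1.66 Å at the product end of the path. It also has a bond order of 0.52 for C2-C9 at the transition state, and C2-C9 stands at 63% of its change in bond order. The two bonds drawn double in the reactants show a bond order of 1.10 for C2-N1 and a bond order of 1.40 for C9-O3. Where does this point lie between reactants and product? The transition state is late.

Has charge actually passed between the partners at this point? Partner A has given up 0.51 e of charge at the transition state, and partner B has taken up 0.51 e of charge at the transition state. On partner B, the path shows C9 with a charge of 0.29 e at the reactant end of the path and C9 with a charge of 0.20 e at the transition state.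

What does it cost to bend each partner into its shape at the transition state? Unless the sentence names something else, read every energy as free energy (low modes after Grimme, 1 atm) at B3LYP-D3(BJ)/ma-def2-SVP (with p functions on hydrogen) in a conductor-like polarizable continuum model of dimethyl sulfoxide and every barrier as measured from the separated molecules; the geometries were optimised in that medium too. For the two partners, the electronic distortion energy of partner A at B3LYP-D3(BJ)/ma-def2-SVP (with p functions on hydrogen) in a conductor-like polarizable continuum model of dimethyl sulfoxide, 11.3 kcal/mol, is smaller than that of partner B, 16.9 kcal/mol. What do the distorted partners get back from each other? The calculation finds an electronic interaction energy of -27.1 kcal/mol between the two distorted partners at the transition state at B3LYP-D3(BJ)/ma-def2-SVP (with p functions on hydrogen) in a conductor-like polarizable continuum model of dimethyl sulfoxide.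

How high is the barrier, then? One set of structures, the saddle point and the minima on both sides as optimised at B3LYP-D3(BJ)/ma-def2-SVP (with p functions on hydrogen), gives a barrier in free energy (low modes after Grimme, 1 atm) above the separated molecules in a conductor-like polarizable continuum model of dimethyl sulfoxide of 16.7 kcal/mol at B3LYP-D3(BJ)/ma-def2-SVP (with p functions on hydrogen), 13.5 kcal/mol at PBE0-D3(BJ)/def2-TZVP, 16.7 kcal/mol at ωB97M-V/def2-TZVP and 17.8 kcal/mol at ωB97X-D/def2-TZVP.

Where does the step end? The product side stands at a reaction energy of 14.1 kcal/mol at B3LYP-D3(BJ)/ma-def2-SVP (with p functions on hydrogen) in a conductor-like polarizable continuum model of dimethyl sulfoxide, in free energy (low modes after Grimme, 1 atm), between the separate, relaxed molecules of the two sides.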